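The question is which bonds change between the labelled atoms in the step `N/[CH:7]=[N:2]\O.C=[CH:8][NH2:5]>>C=[CH:8][N:2](O)[CH:7](N)[NH2:5]`, and what barrier the step has.

In the first reactant, the amidoxime `N/[CH:7]=[N:2]\O`, C7 carries one hydrogen and an amino group and stands in a double bond to N2, and N2 carries a hydroxyl group. In the second reactant, the enamine `C=[CH:8][NH2:5]`, C8 carries one hydrogen and the amino nitrogen N5 and stands in a double bond to an unlabelled methylene carbon, and N5 carries two hydrogens.

Steps of two public data sets, computed anew, with the same pattern of forming, breaking and order-changing bonds between the same elements make up its class.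

Two bonds form in this step and one breaks. C7-N5 forms, N2-C8 forms, and N5-C8 breaks. C7-N2 drops to a single bond. N5 thus leaves C8 and attaches to C7, and N2 takes its place on C8. At the saddle point the reacting atoms C7, N2, C8 and N5 form a ring of four atoms. The drawn structures show no hydrogen passing between atoms: C7 and C8 each keep their one hydrogen, and N5 keeps its two. The hydroxyl group stays on N2, the first amino group stays on C7, and the carbon-carbon double bond stays on C8. In the product `C=[CH:8][N:2](O)[CH:7](N)[NH2:5]`, C7 bears two amino groups, and N2 is a single-bonded nitrogen that bears the hydroxyl group, C7 and the vinyl group through C8.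

The geometries come from B3LYP-D3(BJ)/def2-SVP; the barriers, electronic energies in the gas phase, count from the separated molecules. At B3LYP/def2-SVP this step's barrier is 63.7 kcal/mol, at B3LYP-D3(BJ)/def2-SVP 57.9 kcal/mol: a move by -5.8 kcal/mol. Of its class 106 steps are computed alike: for them that move has a median of -6.7 kcal/mol, and eight of ten lie between -8.1 kcal/mol and -5.1 kcal/mol: this step lies inside that span. The barrier at B3LYP/def2-SVP with the class's median added came within 1.6 kcal/mol of the barrier at B3LYP-D3(BJ)/def2-SVP in eight of ten or more of these steps: allow for as much on a next step of the class. This step's own sum, 57.0 kcal/mol, misses its barrier at B3LYP-D3(BJ)/def2-SVP by 0.9 kcal/mol: within the allowance; without the median added the miss is 5.8 kcal/mol; this step is itself among the 106 steps counted.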